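Student: The same diene and the same imide can meet in an endo or an exo way; which of the two barriers is which, and what separates the two transition states?

Begin with the drawn structures. The diene is `FC(F)(F)[C:7]([CH:1]=[CH2:9])=[CH2:6]`. Its four-carbon chain runs C9, C1, C7, C6, with methylene ends at C9 and C6, and the trifluoromethyl group stands on the inner carbon C7. Its partner is `O=C1NC(=O)[CH:2]=[CH:3]1`, a five-membered ring in which C2 and C3 share a double bond and each of them is joined to a carbonyl carbon, with the nitrogen between the two carbonyl groups. Written out, the endo reaction is `FC(F)(F)[C:7]([CH:1]=[CH2:9])=[CH2:6].O=C1NC(=O)[CH:2]=[CH:3]1>>O=C1NC(=O)[C@@H:2]2[CH2:6][C:7](C(F)(F)F)=[CH:1][CH2:9][C@H:3]12`.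

Both paths change the same bonds. C9-C3 forms and C6-C2 forms. C1-C7 rises to a double bond. C9-C1, C7-C6 and C3-C2 each drop to a single bond. The reacting atoms make a ring of six atoms at the transition state in both cases. As drawn, the endo path ends in `O=C1NC(=O)[C@@H]2CC(C(F)(F)F)=CC[C@H]12` and the exo path in `O=C1NC(=O)[C@@H]2CC=C(C(F)(F)F)C[C@H]12`, but these are mirror images, and each path gives both.

What would one say from the structures alone? The forecaster reasoned that the imide carbonyl groups would decide the matter. It thought that in the endo arrangement these groups would come close to the diene backbone near C1 and C7 and would stabilise the transition state. The exo arrangement was expected to give up that contact and gain nothing in return. The forecaster argued that an open-chain diene should give a looser contact than a rigid cyclic one, so the advantage should stay limited. The trifluoromethyl group was expected to act on both barriers alike and to reach the imide ring in neither arrangement. The forecaster expected that the endo path would have the lower barrier.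

A word on conventions: energies are given in electronic energy at ωB97M-V/def2-TZVP//B3LYP-D3(BJ)/def2-SVP in the gas phase, unless something else is named, and a barrier is counted from the separated molecules. On the order of the two barriers, the blind forecast that the endo path would have the lower barrier holds: the barrier in electronic energy above the separated molecules at ωB97M-V/def2-TZVP//B3LYP-D3(BJ)/def2-SVP in the gas phase on the exo path, 14.0 kcal/mol, is higher than that on the endo path, 11.8 kcal/mol. The blind forecast of 1.5 kcal/mol for the gap by which the endo path would lie below the other, both barriers taken in electronic energy above the separated molecules at ωB97M-V/def2-TZVP//B3LYP-D3(BJ)/def2-SVP in the gas phase, came out 0.7 kcal/mol too small, which counts as a hit.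

Now follow each path to its saddle point, looking at the two new bonds. The endo structure shows C9-C3 at 2.28 Å and C6-C2 at 2.27 Å at the endo transition state. The exo structure has C9-C3 at 2.33 Å and C6-C2 at 2.26 Å at the exo transition state. To speak of how far the bonds have come we need one more convention: the bond orders are of Wiberg's kind, in the IAO basis, at B3LYP-D3(BJ)/def2-SVP. By that count C6-C2 and C9-C3 are about equally far along at the endo transition state, and at the exo transition state, C6-C2 and C9-C3 are about equally far along. As for the place of the saddle points along the way, the transition state is early in both paths.

Which features do the two transition states share? In the optimised structures the two paths are about the same in the C6-C2 distance, the mean share of their change in bond order that the two forming bonds have made and the synchronicity, all at the transition state. The one length that sets them apart belongs to the other new bond: C9-C3 at the exo transition state, 2.33 Å, is longer than that bond at the endo transition state, 2.28 Å.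

The product side can be asked about too. There the reaction energy in electronic energy between the separate, relaxed molecules of the two sides at ωB97M-V/def2-TZVP//B3LYP-D3(BJ)/def2-SVP in the gas phase on the endo path, -52.9 kcal/mol, is lower than that on the exo path, -51.2 kcal/mol. Since the drawn products are enantiomers, this gap can only come from the conformers computed.

You may also want the barriers at the level of the geometries themselves, and there the barrier in electronic energy above the separated molecules at B3LYP-D3(BJ)/def2-SVP in the gas phase on the endo path, 4.7 kcal/mol, is lower than that on the exo path, 7.4 kcal/mol.

That leaves your question. From the common zero, the barrier in electronic energy above the separated molecules at ωB97M-V/def2-TZVP//B3LYP-D3(BJ)/def2-SVP in the gas phase of the endo path lies 2.2 kcal/mol below that of the exo path, and the endo path is favoured over the exo path, of the paths computed.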